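Notes for later, starting from the drawing: `Fc1cc(F)cc(C[N+:5]([B-:4](F)(F)[CH2:3][CH:7]=[CH2:8])=[CH2:6])c1>>Fc1cc(F)cc(C[N:5]([B:4](F)F)[CH2:6][CH2:8][CH:7]=[CH2:3])c1`. On the left, N5 carries three things: C6, a methylene end joined to it by a double bond; the boron B4; and a benzyl group whose ring has two fluorines, each meta to the benzylic carbon. B4 carries two fluorines and the allyl chain, bonded through C3. That chain runs C3, C7, C8, with its double bond between C7 and C8, and C8 is a methylene end. The formal charges are plus on N5 and minus on B4.

The step drawn here, read from left to right, is a transfer of the allyl group from boron to the imine carbon within the adduct of an allylborane with an imine, over a ring of six, giving an aminoborane.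

The two carbons that meet are C6 and C8: C8-C6 forms, and it is the one new carbon-carbon bond of the step. At the boron end of the chain, C3-B4 breaks. Along the chain, C8-C7 drops to a single bond and C7-C3 rises to a double bond. N5-C6 drops to a single bond as well. At the saddle point the reacting atoms B4, C3, C7, C8, C6 and N5 make up a ring of six, in a chair. What is new in `[CH2:3]=[CH:7][CH2:8][CH2:6][N:5](Cc1cc(F)cc(F)c1)[B:4](F)F`: N5 now bears a chain of four carbons, C6, C8, C7 and C3, with its double bond at the C3 end; B4 bears no carbon any more; and neither N5 nor B4 has a formal charge.

Gas phase, electronic energies, barriers from the reactant at its lowest located minimum; the geometries come from B3LYP-D3(BJ)/def2-SVP.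

This step's barrier reads 6.1 kcal/mol at B3LYP/def2-SVP and 4.9 kcal/mol at B3LYP-D3(BJ)/def2-SVP, a move by -1.2 kcal/mol.

The moves of 192 steps computed alike in its class have the median -1.5 kcal/mol; eight of ten moves range from -2.7 kcal/mol to -0.6 kcal/mol: this step lies inside that span.

The class's median added to the barrier at B3LYP/def2-SVP estimates the barrier at B3LYP-D3(BJ)/def2-SVP for a next step computed alike, 1.2 kcal/mol being the allowance: in eight of ten cases or more a counted step stayed within the allowance.

Left as they are, this step's two barriers are 1.2 kcal/mol apart; with the median added the sum reads 4.6 kcal/mol and misses by 0.3 kcal/mol: within the allowance.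

This step is itself among the 192 steps counted.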